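The case is best entered through its substituents. In the reactant `CC(=O)[C:2]#[N+:6][N-:5]C`, C2 carries an acetyl group and is drawn triply bonded to N6, which bears the formal positive charge; N5, next along the chain, bears the formal negative charge and a methyl group. In its partner `C/[CH:7]=[CH:3]/C=O`, C3 and C7 are the two carbons of the double bond: C3 carries a formyl group and C7 a methyl group. The step as a whole is drawn as `CC(=O)[C:2]#[N+:6][N-:5]C.C/[CH:7]=[CH:3]/C=O>>CC(=O)[C:2]1=[N:6][N:5](C)[C@H:7](C)[C@H:3]1C=O`.

As drawn, from left to right, this step is a 1,3-dipolar cycloaddition of a nitrile imine to an alkene.

Reading the two sides against each other, two bonds form, C2-C3 and N5-C7. The product as drawn holds a five-membered ring. C3-C7 drops to a single bond. C2-N6, drawn triple on the left, is drawn double on the right. In the ring the acetyl group stays on C2, the formyl group on C3, and the methyl groups on N5 and C7. The drawings settle which bonds change; how the change runs along the path has to come from the calculation.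

Energies are given in electronic energy at B3LYP-D3(BJ)/def2-SVP in the gas phase and a barrier is counted from the complex of the two partners, unless something else is named. By bond order is meant the Wiberg bond order in the IAO basis.

The computed path is followed through C2 and C3 on one side and N5 and C7 on the other. Once 24% of the stretch of the path in which the bonds change lies behind, the electronic energy at B3LYP-D3(BJ)/def2-SVP in the gas phase has come to 6.7 kcal/mol above the complex of the two partners; C2-C3 measures 2.56 Å (bond order 0.11), N5-C7 measures 2.39 Å (0.16).

Where does the transition state lie? The transition state is reached at 37% of the stretch of the path in which the bonds change. How high is the barrier? The calculation finds a 7.6 kcal/mol barrier in electronic energy above the complex of the two partners at B3LYP-D3(BJ)/def2-SVP in the gas phase. Beside it stands a 10.3 kcal/mol barrier in electronic energy above the complex of the two partners at ωB97M-V/def2-TZVP//B3LYP-D3(BJ)/def2-SVP in the gas phase. How far have the two forming bonds come there? Early or late is judged here by the bond orders: on average the two forming bonds have come 23% of their way at the transition state (early under 40%, late over 60%), which makes it early; the place on the way, in per cent of the stretch, is a second measure. The path runs in one stage.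

The same atoms, C2, C3, N5 and C7, are next in view. Once 48% of the stretch of the path in which the bonds change lies behind, the electronic energy at B3LYP-D3(BJ)/def2-SVP in the gas phase has come to 6.3 kcal/mol above the complex of the two partners; C2-C3 measures 2.27 Å (bond order 0.32), N5-C7 measures 2.13 Å (0.38). The point at 48% of that stretch is not the path's end: its energy stands 55.0 kcal/mol above the minimum at the product end of the path. For the whole step the calculation gives a -48.7 kcal/mol reaction energy in electronic energy between the minima at the two ends of the path at B3LYP-D3(BJ)/def2-SVP in the gas phase.

Do C2-C3 and N5-C7 change one after the other, or in the same stretch of the path? Along the path N5-C7 and C2-C3 change together. At what point of the stretch is each of them half changed? C2-C3 is half changed at 60% of the stretch of the path in which the bonds change, and N5-C7 is half changed at 56% of that stretch.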